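Two bonds have to be made in `C=C[C:9](C(=O)OC)=[N+:2]=[N-:1].C[C:6]#[C:3]C(F)(F)F>>C=C[C@@:9]1(C(=O)OC)[N:2]=[N:1][C:6](C)=[C:3]1C(F)(F)F`: C9-C3 and N1-C6. Nothing is drawn as breaking outright. C9-N2 drops to a single bond, and the triple bond C3-C6 ends as a double bond in the ring. N1, the terminal nitrogen of the diazo group, bonds to C6, which bears the methyl group. C9, which carries the ester group and the vinyl group, bonds to C3, which bears the trifluoromethyl group. The five atoms C9, N2, N1, C6 and C3 make up the ring of the product.

The step drawn here, read from left to right, is a 1,3-dipolar cycloaddition of a diazo compound to an alkyne.

The saddle point and the minima on both sides were optimised at B3LYP-D3(BJ)/def2-SVP in the gas phase, and every other level discussed here is a single point on those geometries. At the saddle point the reacting atoms form a ring of five atoms, and the carbonyl group on C9 is s-trans, its oxygen on the side of its bond to C9 away from the double bond C9-N2. What this case can show is narrow: one saddle point, three levels. How high is the barrier at each of them, and how far apart do the numbers lie?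

The setting, unless another is named: electronic energy, B3LYP-D3(BJ)/def2-SVP, the gas phase, with a barrier measured from the separated molecules. For the optimised saddle point the calculation finds a 13.4 kcal/mol barrier in electronic energy above the separated molecules at B3LYP-D3(BJ)/def2-SVP in the gas phase. On those geometries, the exchange of the basis set yields a 12.1 kcal/mol barrier in electronic energy above the separated molecules at B3LYP-D3(BJ)/6-31G(d)//B3LYP-D3(BJ)/def2-SVP in the gas phase. On the same geometries, the exchange of both functional and basis set yields a 17.7 kcal/mol barrier in electronic energy above the separated molecules at PBE0-D3(BJ)/def2-TZVP//B3LYP-D3(BJ)/def2-SVP in the gas phase.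

What do the three levels give for the far end of the step, the closed ring? For the optimised minima the computed figure is a reaction energy of -42.2 kcal/mol in electronic energy between the separate, relaxed molecules of the two sides at B3LYP-D3(BJ)/def2-SVP in the gas phase. The basis set exchange brings a reaction energy of -45.7 kcal/mol in electronic energy between the separate, relaxed molecules of the two sides at B3LYP-D3(BJ)/6-31G(d)//B3LYP-D3(BJ)/def2-SVP in the gas phase. The exchange of both functional and basis set brings a reaction energy of -44.0 kcal/mol in electronic energy between the separate, relaxed molecules of the two sides at PBE0-D3(BJ)/def2-TZVP//B3LYP-D3(BJ)/def2-SVP in the gas phase.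

How large is each shift of the barrier against the level of the geometry? For the basis set, set against B3LYP-D3(BJ)/def2-SVP, B3LYP-D3(BJ)/6-31G(d)//B3LYP-D3(BJ)/def2-SVP lowers the barrier, counted from the separated molecules, by 1.3 kcal/mol; both barriers are in electronic energy in the gas phase. For the exchange of both functional and basis set, set against B3LYP-D3(BJ)/def2-SVP, PBE0-D3(BJ)/def2-TZVP//B3LYP-D3(BJ)/def2-SVP raises the barrier, counted from the separated molecules, by 4.3 kcal/mol; both barriers are in electronic energy in the gas phase.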